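What could the forecaster see? The structures, the bonds that change, the level and the medium, and no number of any calculation. So everything it said has to be tested, item by item. The reaction as drawn is `C/[CH:5]=[CH:8]\[CH2:6][O:9]/[CH:3]=[CH:4]/c1cccc(F)c1>>C[C@H:5]([CH:8]=[CH2:6])[C@@H:4](c1cccc(F)c1)[CH:3]=[O:9]`.

The step drawn here, read from left to right, is a Claisen-type [3,3]-sigmatropic rearrangement of an allyl vinyl or allyl aryl ether, sulfide or amine.

What can be read off the drawing? O9 joins C3 to C6. C3 carries a double bond to C4, and C4 bears the fluorophenyl ring. C6 is linked to C8, and C8 carries a double bond to C5, which bears the methyl group. That methyl stands cis to C6 across the double bond. In the step, C4-C5 forms and O9-C6 breaks. C3-O9 rises to a double bond and C6-C8 gains double-bond character, while C4-C3 and C8-C5 drop to single bonds.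

What could be inferred from that much? The forecaster pictured partial radical or carbanion character on C4, which the aryl ring should spread out. The forecaster reasoned that this ring would ease the barrier somewhat. The forecaster judged that the same ring would leave the bond-forming side a little open. The forecaster thought that the cis methyl on C5 would cost something and take back part of that gain. The forecaster assumed that the weakening of the carbon-oxygen bond would run slightly ahead of carbon-carbon formation. The forecaster guessed a length for each of the two bonds on that reasoning. The transition state as a whole would then lie between ether and aldehyde, central in the forecaster's view. The forecaster also guessed a barrier from the opposed effects of ring and methyl.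

Each of these claims needs its own test. In the calculation the reacting atoms stand at the saddle point in a ring of six atoms, a chair. How far has the ether linkage stretched there? The starting point is O9-C6 at 1.43 Å at the reactant end of the path. The optimised saddle point has O9-C6 at 2.02 Å at the transition state. The forecast of 1.95 Å for O9-C6 proved 0.07 Å too short, which counts as a hit.

What of the bond that has to form? Its final value is C4-C5 at 1.57 Å at the product end of the path. The saddle point holds C4-C5 at 2.47 Å at the transition state. The forecast of 2.30 Å for C4-C5 proved 0.17 Å too short.

Two distances still leave open how much bonding is present, and a further measure is needed. By bond order is meant the Wiberg bond order in the IAO basis, by charge the IAO charge, at B3LYP-D3(BJ)/def2-SVP. Start with the bonds that only shift their order. On the way to double bonds, the saddle point shows a bond order of 1.46 for C3-O9 at the transition state and a bond order of 1.43 for C6-C8. Bound for single bonds are a bond order of 1.42 for C4-C3 and a bond order of 1.50 for C8-C5.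

Has charge moved on the atoms of the breaking bond? O9 carries -0.32 e on O9 at the reactant end of the path, set beside -0.42 e on O9 at the transition state. For C6 the pair is -0.04 e on C6 at the reactant end of the path and -0.14 e on C6 at the transition state.

Now the two bonds that form and break. The saddle point shows a bond order of 0.24 for C4-C5 and a bond order of 0.35 for O9-C6. These figures need a scale, and each bond's own total change supplies one. C4-C5 stands at 26% of its change in bond order, while O9-C6 stands at 62% of its change in bond order. The saddle point also carries a synchronicity of 0.59 at the transition state. The two forming and breaking bonds have made 44% of their change in bond order on average at the transition state. The blind forecast that the transition state would be central holds: the transition state is central.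

That leaves the energy, and the question of what has to be counted. What follows is free energy (harmonic, 1 atm) at ωB97M-V/def2-TZVP on geometries from B3LYP-D3(BJ)/def2-SVP in the gas phase, with each barrier counted from the minimum at the reactant end of the path, wherever nothing else is named. Is there an intermediate to reckon with? The path has a single stage. The two ends of the path are separated by a reaction energy of -11.3 kcal/mol at ωB97M-V/def2-TZVP//B3LYP-D3(BJ)/def2-SVP in the gas phase, in free energy (harmonic, 1 atm), between the minima at the two ends of the path. How high is the pass between them? The climb comes out as a barrier of 31.2 kcal/mol at ωB97M-V/def2-TZVP//B3LYP-D3(BJ)/def2-SVP in the gas phase, in free energy (harmonic, 1 atm), above the minimum at the reactant end of the path. The blind forecast of 28.0 kcal/mol for the barrier in free energy (harmonic, 1 atm) above the minimum at the reactant end of the path at ωB97M-V/def2-TZVP//B3LYP-D3(BJ)/def2-SVP in the gas phase proved 3.2 kcal/mol too low.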